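Look at this step with me: `c1ccc(CC[C:4]#[CH:1])cc1.C[B:9](Cl)[Cl:5]>>C[B:9](Cl)/[C:4](CCc1ccccc1)=[CH:1]\[Cl:5]`. Which bonds have to be made and broken? C4-B9 forms, C1-Cl5 forms, and B9-Cl5 breaks. So two bonds form and one breaks. Now read the two reactants. The alkyne `[CH:1]#[C:4]CCc1ccccc1` ends in C1, which carries a hydrogen, and C4 carries the chain that leads to the phenyl ring. The boron compound `C[B:9](Cl)[Cl:5]` has a methyl group and two chlorines on B9, and Cl5 is one of those chlorines. On the right, B9 keeps its methyl group and its other chlorine, and C1 and C4 are joined by a double bond.

As drawn, from left to right, this step is a haloboration of an alkyne, boron and the halogen adding to one side over four centres.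

What is open for you now? How high is the barrier? From which starting point do you count it? What happens to that number when the method changes?

We need a convention before any energy: the level is ωB97M-V/def2-TZVP//B3LYP-D3(BJ)/def2-SVP in the gas phase, the energies are given in electronic energy and a barrier is counted from the separated molecules, unless something else is named. On that footing, the saddle point stands at a barrier of 16.2 kcal/mol at ωB97M-V/def2-TZVP//B3LYP-D3(BJ)/def2-SVP in the gas phase, in electronic energy, above the separated molecules.

But the two molecules can also meet and form a complex. Start the count there, and the climb comes out as a barrier of 22.2 kcal/mol at ωB97M-V/def2-TZVP//B3LYP-D3(BJ)/def2-SVP in the gas phase, in electronic energy, above the complex of the two partners.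

How far apart do the two zeros lie? Counted from the complex of the two partners the barrier in electronic energy at B3LYP-D3(BJ)/def2-SVP in the gas phase is 8.5 kcal/mol higher than counted from the separated molecules. Keep basis-set superposition in mind: with a double-zeta basis, partners that sit close use each other's basis functions, so the complex and the saddle point both come out a few kcal/mol too low relative to the separated molecules.

Now keep every structure as it is and change only the method. What do you get? With the saddle point and the minima on both sides kept as optimised at B3LYP-D3(BJ)/def2-SVP, the barrier in electronic energy above the separated molecules in the gas phase comes to 12.6 kcal/mol at B3LYP-D3(BJ)/def2-SVP, 12.5 kcal/mol at PBE0-D3(BJ)/def2-TZVP, 16.5 kcal/mol at ωB97X-D/6-311+G(d,p) and 16.2 kcal/mol at ωB97M-V/def2-TZVP.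

Take those values one at a time against the method that made the geometries. With B3LYP-D3(BJ)/def2-SVP as the reference, PBE0-D3(BJ)/def2-TZVP//B3LYP-D3(BJ)/def2-SVP moves the barrier, counted from the separated molecules, by no more than 0.1 kcal/mol, in electronic energy in the gas phase: the two values count as about the same. Next, the other comparison: with B3LYP-D3(BJ)/def2-SVP as the reference, ωB97X-D/6-311+G(d,p)//B3LYP-D3(BJ)/def2-SVP gives a barrier, counted from the separated molecules, that is 3.9 kcal/mol higher, in electronic energy in the gas phase.

What about a continuum around the molecules? Here is one solvent: the barrier, counted from the separated molecules, falls by 2.0 kcal/mol on the way from the gas phase into a conductor-like polarizable continuum model of acetonitrile, at B3LYP-D3(BJ)/def2-SVP, in electronic energy. Its second model gives this: the barrier, counted from the separated molecules, falls by 1.7 kcal/mol on the way from the gas phase into the SMD (solvation model based on density) continuum model of acetonitrile, at B3LYP-D3(BJ)/def2-SVP, in electronic energy.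

Now change the solvent: the barrier, counted from the separated molecules, falls by 1.1 kcal/mol on the way from the gas phase into a conductor-like polarizable continuum model of toluene, at B3LYP-D3(BJ)/def2-SVP, in electronic energy. And with the second model, the barrier, counted from the separated molecules, moves by 0.7 kcal/mol on the way from the gas phase into the SMD (solvation model based on density) continuum model of toluene, at B3LYP-D3(BJ)/def2-SVP, in electronic energy: the two values count as about the same.

Where does the step lead, once the chlorine has reached carbon?

The step shows a -7.2 kcal/mol reaction energy at B3LYP-D3(BJ)/def2-SVP in the gas phase, in electronic energy, between the minima at the two ends of the path.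

The step also shows a -6.1 kcal/mol reaction energy at ωB97M-V/def2-TZVP//B3LYP-D3(BJ)/def2-SVP in the gas phase, in electronic energy, between the minima at the two ends of the path.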